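`CC(C)(C)[C:7]#[N+:2][CH2-:4].C/[CH:8]=[CH:1]\C=O`

One position varies here, the group on C7. I try four groups there: tert-butyl, 4-nitrophenyl, 4-fluorophenyl and methyl. I start with the tert-butyl member and write it out with its labels: `CC(C)(C)[C:7]#[N+:2][CH2-:4].C/[CH:8]=[CH:1]\C=O>>CC(C)(C)[C:7]1=[N:2][CH2:4][C@@H:8](C)[C@H:1]1C=O`.

I read the left side. First comes `CC(C)(C)[C:7]#[N+:2][CH2-:4]`, with C7 triple-bonded to N2, a positive charge on N2 and a negative charge on C4. Beside it stands `C/[CH:8]=[CH:1]\C=O`. There C1 and C8 share a double bond, C1 carries the aldehyde group and C8 carries a methyl group.

Now the bonds. Two bonds form in every member: C7-C1 and C4-C8. C1-C8 drops to a single bond, and C7-N2 drops to a double bond. I check the right side, `C[C@@H:8]1[CH2:4][N:2]=[C:7](C(C)(C)C)[C@@H:1]1C=O`. Each product as drawn holds a ring of five atoms. The aldehyde group stays outside the ring on C1, and the methyl group stays on C8.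

What differs? Only the group on C7, and C7 is one of the four carbons that take up a new bond. The varied group therefore sits directly on a reacting atom. The 4-nitrophenyl member starts from `[CH2-][N+]#Cc1ccc([N+](=O)[O-])cc1`. The 4-fluorophenyl member starts from `[CH2-][N+]#Cc1ccc(F)cc1`. The methyl member starts from `[CH2-][N+]#CC`. The partner is the same molecule in all four.

I sort them as drawn. In two members a benzene ring is bonded to C7 through one ring carbon, and the nitro group or the fluorine stands para to that carbon. In the other two a saturated carbon is bonded to C7, bearing three methyl groups in one case and three hydrogens in the other. That gives me two pairs.

My questions are now fixed. How high is each barrier? What does the reaction energy do from member to member? How far have the new bonds come at the transition state, and how evenly? Where does the charge sit there? I take them one at a time.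

What follows is electronic energy at ωB97M-V/def2-TZVP on geometries from B3LYP-D3(BJ)/def2-SVP in the gas phase, with each barrier counted from the separated molecules, wherever nothing else is named.

Barriers come first. The calculation places them in rising order of the barrier in electronic energy above the separated molecules at ωB97M-V/def2-TZVP//B3LYP-D3(BJ)/def2-SVP in the gas phase: the tert-butyl member, -1.5 kcal/mol; the methyl member, -0.3 kcal/mol, and the 4-fluorophenyl member, 0.2 kcal/mol, and the 4-nitrophenyl member, 0.2 kcal/mol, about the same. The series spans a range of 1.7 kcal/mol between the lowest and the highest value of the barrier in electronic energy above the separated molecules at ωB97M-V/def2-TZVP//B3LYP-D3(BJ)/def2-SVP in the gas phase in the series.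

Now I go to the other end of the path. Setting products against reactants, I get in rising order of the reaction energy in electronic energy between the separate, relaxed molecules of the two sides at ωB97M-V/def2-TZVP//B3LYP-D3(BJ)/def2-SVP in the gas phase: the 4-nitrophenyl member, -76.5 kcal/mol; the 4-fluorophenyl member, -75.3 kcal/mol, and the methyl member, -75.1 kcal/mol, and the tert-butyl member, -74.9 kcal/mol, about the same.

I turn next to the transition state itself, and I pin down my terms before I read anything there: charges are IAO charges and bond orders are Wiberg bond orders in the IAO basis, at B3LYP-D3(BJ)/def2-SVP. One fact covers the whole series: the transition state is early in all four members. I want the figures member by member. For the two members with a saturated carbon on C7, the two forming bonds have made 20% of their change in bond order on average at the transition state of the tert-butyl member, and the two forming bonds have made 19% of their change in bond order on average at the transition state of the methyl member. For the two members with a benzene ring on C7, the two forming bonds have made 21% of their change in bond order on average at the transition state of the 4-nitrophenyl member, and the two forming bonds have made 21% of their change in bond order on average at the transition state of the 4-fluorophenyl member.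

Those are means over C7-C1 and C4-C8. How evenly is the change shared between the two? In rising order of the synchronicity at the transition state: the methyl member, 0.65, and the tert-butyl member, 0.67, about the same; the 4-fluorophenyl member, 0.73, and the 4-nitrophenyl member, 0.73, about the same.

One quantity remains, the charge. C4 carries the negative charge as drawn. I look there next. On that atom I find -0.27 e on C4 at the transition state of the tert-butyl member and -0.29 e on C4 at the transition state of the methyl member. The same atom carries -0.24 e on C4 at the transition state of the 4-nitrophenyl member and -0.25 e on C4 at the transition state of the 4-fluorophenyl member.

C7 holds the varied group. I read 0.09 e on C7 at the transition state of the tert-butyl member and 0.12 e on C7 at the transition state of the methyl member. The two ring-bearing members show 0.07 e on C7 at the transition state of the 4-nitrophenyl member and 0.07 e on C7 at the transition state of the 4-fluorophenyl member.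

Last, I check the two carbons of the partner, C1 and C8. The calculation puts -0.22 e on C1 at the transition state of the tert-butyl member and -0.11 e on C8. Beside those I set -0.21 e on C1 at the transition state of the 4-nitrophenyl member and -0.11 e on C8.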